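`C[C:8]#[N+:7][CH2-:3].C[C:4]#[C:9]c1cccc([N+](=O)[O-])c1>>C[C:8]1=[N:7][CH2:3][C:9](c2cccc([N+](=O)[O-])c2)=[C:4]1C`

`[CH:8]#[N+:7][CH2-:3].C[C:4]#[C:9]c1cccc([N+](=O)[O-])c1>>C[C:4]1=[C:9](c2cccc([N+](=O)[O-])c2)[CH2:3][N:7]=[CH:8]1`

Read from left to right, both reactions drawn here are of one class: each is a 1,3-dipolar cycloaddition of a nitrile ylide to an alkyne.

In the methyl member and the hydrogen member alike, the alkyne is one and the same molecule: C4 carries a methyl group, C9 carries a phenyl ring, and that ring bears a nitro group meta to the alkyne. The nitrile ylide has one skeleton in both reactions, a chain of three atoms that runs from the methylene end C3 through N7 to C8. As drawn, C3 bears the formal negative charge, N7 bears the formal positive charge, and N7 is triple-bonded to C8. Two bonds form, the same two in each member: C8-C4 and C3-C9. No bond breaks as drawn. C4-C9 is drawn as a triple bond in the alkyne and as a double bond in the product. The nitrogen-carbon triple bond of the ylide is drawn as a double bond in the product. The one group that is changed is the group on C8: the methyl member has a methyl group there, and the hydrogen member has a hydrogen atom. C8 is itself a reacting atom, and it gains a bond to C4. Each product is a five-membered ring of four carbon atoms and one nitrogen atom, with two double bonds in the ring. In that ring, C3 is a methylene group between N7 and C9, and the nitrophenyl ring stays on C9.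

Gaps of 1.0 kcal/mol or less are left uncalled; the level B3LYP-D3(BJ)/def2-SVP and the gas phase hold for every barrier here; the two barriers have one kind of zero: the separated molecules; both kinds of energy rest on the geometries computed at B3LYP-D3(BJ)/def2-SVP, and the harmonic frequencies are computed there too; the free energies are for 298.15 K, each molecule taken as an ideal gas at 1 atm; the free energy, unlike the electronic energy, counts that two separate molecules give up free motion to reach one saddle point.

In electronic energy the calculation gives 5.0 kcal/mol for the methyl member and 6.9 kcal/mol for the hydrogen member: the two lie 1.9 kcal/mol apart, and the methyl member has the lower barrier.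

The methyl member comes to a barrier of 17.8 kcal/mol in free energy, the hydrogen member to one of 20.0 kcal/mol: the methyl member has the lower one, by 2.2 kcal/mol.

Going from electronic energy to free energy, the barrier of the methyl member moves by +12.8 kcal/mol, that of the hydrogen member by +13.1 kcal/mol; with its sign, as the hydrogen member's barrier less the methyl member's, the gap reads +1.9 kcal/mol and then +2.2 kcal/mol: a move of 0.3 kcal/mol.

With 136 pairs of 153 reactions of this class counted, the sizes of the moves have these medians: 12.6 kcal/mol for a barrier, 0.5 kcal/mol for a gap; for eight of ten gaps the move is 1.1 kcal/mol or less; of the 99 pairs whose gap is called in electronic energy, the order is kept in free energy by 86, turned round by 1 and too close to call for 12; this pair is among those counted.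

Where a further pair of the class comes in, take the gap in electronic energy as the estimate of the gap in free energy, usually to within 1.1 kcal/mol; a single barrier is another matter: its median move, 12.6 kcal/mol, is at least twice the gap's, 0.5 kcal/mol; these numbers are on the change of the kind of energy alone, not on how true the harmonic treatment is.

This pair's own move of the gap, 0.3 kcal/mol, lies within the 1.1 kcal/mol of eight in ten; the pair's order holds: the methyl member has the lower barrier in electronic energy and in free energy.

How often such an estimate holds was counted on some computed cases of the class; for further cases it may hold less often.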